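A student asks: how far along its path does the saddle point of this step lie, and does the step go with its class?

Take the groups on the reacting atoms in `O=[C:5]=[CH:7]F.CC(Cl)=[C:3]=[O:4]>>C/C(Cl)=[C:3]1/[C@H:7](F)[C:5](=O)[O:4]1`, reading each partner in turn. In `O=[C:5]=[CH:7]F`, C7 carries one fluorine and one hydrogen, and it is double-bonded to C5, the central carbon of that molecule, whose other double bond goes to an unlabelled oxygen. In `CC(Cl)=[C:3]=[O:4]`, C3 is the central carbon: it is double-bonded to O4 on one side and, on the other, to an unlabelled carbon that carries a chlorine and a methyl group. So chlorine and methyl stand next to C3, one atom away from it, while fluorine stands directly on C7.

The step drawn here, read from left to right, is a [2+2] cycloaddition of two ketenes to a 4-alkylidene beta-lactone (the diketene type).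

Now follow the bonds. C7-C3 forms, joining the fluorine-bearing carbon of one partner to the central carbon of the other. C5-O4 forms, joining the central carbon of the fluorine-bearing partner to the oxygen of the other. Nothing in the drawing comes apart completely: C7-C5 drops to a single bond, and C3-O4 drops to a single bond. From the fluorine-bearing molecule, then, a carbon-carbon double bond goes to single, and from the other molecule a carbon-oxygen double bond does.

The product `C/C(Cl)=[C:3]1\[O:4][C:5](=O)[C@H:7]1F` holds a four-membered ring. Round that ring the atoms run C3, C7, C5, O4 and back to C3. C7 keeps its fluorine and its hydrogen, C5 keeps its unlabelled oxygen as a carbonyl group, and C3 keeps its double bond to the carbon with the chlorine and the methyl group, which now stands outside the ring. The ring oxygen O4 thus comes from the chlorine-bearing partner, and the carbonyl oxygen on C5 from the fluorine-bearing one.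

At B3LYP-D3(BJ)/def2-SVP in the gas phase: electronic energies, counted from the complex of the two partners; a bond's progress is the share made of its change in Wiberg bond order between the path's two ends. 14.4 kcal/mol is the barrier, -40.9 kcal/mol the reaction energy. The saddle point in numbers: C7-C3 2.00 Å (bond order 0.38) and C5-O4 2.39 Å (bond order 0.12). On the mean the two forming bonds have come 25% of their way at the saddle point; the 251 steps of its class computed alike show a median of 33%, eight of ten between 26% and 44%: this step lies at the lower edge of that span, within a point of its end. Cut in two at their median reaction energy, -30.8 kcal/mol, these steps part so: the more downhill half has its saddle points at a median of 28%, the other half at 39%: in this class the bonds have come less far at the saddle points of the more downhill steps; this step is of the more downhill half. The 87 classes computed alike, cut in three by their median reaction energies: in the most downhill third (-107.9 kcal/mol to -31.5 kcal/mol) the classes' saddle points lie at a median of 27%, in the middle third at 39%, in the third at the uphill end (-9.5 kcal/mol to +39.7 kcal/mol) at 51%; this step's class, at -30.8 kcal/mol, is of the middle third; for related steps textbooks know this direction, the more downhill the earlier the saddle point, as the Hammond postulate. Of every 100 steps of this step's class 97 have the bond in C7-C3's place further along at the saddle point, 0 the one in C5-O4's place, and in 3 the two are level or no call can be made; in this step C7-C3 is the further along. Eight of ten or more of the steps of this step's class keep within 11 points of its median; allow for as much on a next step of the class; less far the more downhill that next step is.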